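`O=[c:3]1[o:7][c:6](-c2ccc(C3OCCO3)s2)[n:2][s:1]1`

The reactant holds a ring of five atoms: S1, C3, O7, C6 and N2. C3 lies between S1 and O7 and carries a double-bonded oxygen outside the ring. C6 lies between O7 and N2 and carries a thiophene ring, which in turn bears a dioxolane ring. N2 is bonded to S1.

What becomes of this ring? The step is drawn as `O=[c:3]1[o:7][c:6](-c2ccc(C3OCCO3)s2)[n:2][s:1]1>>O=[C:3]=[O:7].c1cc([C:6]#[N+:2][S-:1])sc1C1OCCO1`. C6-O7 and S1-C3 break, and the ring opens into two molecules. C3-O7 rises to a double bond, and C6-N2 rises to a triple bond. The step drawn here, read from left to right, is a loss of carbon dioxide from a 1,3,4-oxathiazol-2-one to a nitrile sulfide.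

How high is the saddle point between these two ends, from what is it counted, and how does that height depend on the level of theory? The count needs a convention: barriers are counted from the reactant at its lowest located minimum; unless something else is named they are given in electronic energy, in the gas phase, at ωB97M-V/def2-TZVP//B3LYP-D3(BJ)/def2-SVP. The ring opening meets a 41.8 kcal/mol barrier in electronic energy above the reactant at its lowest located minimum at ωB97M-V/def2-TZVP//B3LYP-D3(BJ)/def2-SVP in the gas phase.

Where else could the count begin? The path has a minimum of its own at its reactant end. The step has a 41.8 kcal/mol barrier in electronic energy above the minimum at the reactant end of the path at ωB97M-V/def2-TZVP//B3LYP-D3(BJ)/def2-SVP in the gas phase.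

What do other levels make of the same structures? The geometries stay as they are, and the energy is taken anew on each of them. On the geometries optimised at B3LYP-D3(BJ)/def2-SVP, the saddle point's and those of the minima on both sides, the barrier in electronic energy above the reactant at its lowest located minimum in the gas phase comes to 33.6 kcal/mol at B3LYP-D3(BJ)/def2-SVP, 38.3 kcal/mol at M06-2X/6-311+G(d,p), 41.1 kcal/mol at ωB97X-D/def2-TZVP and 41.8 kcal/mol at ωB97M-V/def2-TZVP. Set against the geometry's own level, in electronic energy in the gas phase, the change from B3LYP-D3(BJ)/def2-SVP to M06-2X/6-311+G(d,p)//B3LYP-D3(BJ)/def2-SVP raises the barrier, counted from the reactant at its lowest located minimum, by 4.7 kcal/mol. Measured the same way, in electronic energy in the gas phase, the change from B3LYP-D3(BJ)/def2-SVP to ωB97X-D/def2-TZVP//B3LYP-D3(BJ)/def2-SVP raises the barrier, counted from the reactant at its lowest located minimum, by 7.5 kcal/mol.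

What does a surrounding continuum do to the count? The first solvent comes in two models. Going from the gas phase to a conductor-like polarizable continuum model of acetonitrile at B3LYP-D3(BJ)/def2-SVP, in electronic energy, moves the barrier, counted from the reactant at its lowest located minimum, by 0.9 kcal/mol, which counts as about the same, and going from the gas phase to the SMD (solvation model based on density) continuum model of acetonitrile at B3LYP-D3(BJ)/def2-SVP, in electronic energy, moves the barrier, counted from the reactant at its lowest located minimum, by 1.0 kcal/mol, which counts as about the same. The second solvent also comes in two models. Going from the gas phase to a conductor-like polarizable continuum model of toluene at B3LYP-D3(BJ)/def2-SVP, in electronic energy, moves the barrier, counted from the reactant at its lowest located minimum, by 0.5 kcal/mol, which counts as about the same, and going from the gas phase to the SMD (solvation model based on density) continuum model of toluene at B3LYP-D3(BJ)/def2-SVP, in electronic energy, moves the barrier, counted from the reactant at its lowest located minimum, by 0.8 kcal/mol, which counts as about the same.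

Where does the step lead? The ring has gone, and carbon dioxide and the nitrile sulfide stand at the end of the path. This step has a reaction energy in electronic energy between the minima at the two ends of the path at ωB97M-V/def2-TZVP//B3LYP-D3(BJ)/def2-SVP in the gas phase that comes to 17.7 kcal/mol. The same path has a reaction energy in electronic energy between the minima at the two ends of the path at B3LYP-D3(BJ)/def2-SVP in the gas phase that comes to 7.7 kcal/mol.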